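Trust nothing that cannot be pointed at, and start with the drawing: `c1cc(/[C:3]([CH3:9])=[CH:1]/[CH:8]=[O:5])co1>>c1cc([C:3](=[CH2:9])/[CH:1]=[CH:8]\[OH:5])co1`. On the left, C3 carries three things: a furan ring, the methyl carbon C9 and, through a double bond, C1. C1 is joined to C8, an aldehyde carbon, and O5 is the carbonyl oxygen on C8. H9 is one of the hydrogens of the methyl group on C9. On the right, that same the former H9 sits on O5, and C9 is a methylene end.

Now count the changes, atom by atom. One bond forms, H9-O5, and one breaks, H9-C9. Along the chain between them, C9-C3 rises to a double bond, C3-C1 drops to a single bond, C1-C8 rises to a double bond, and C8-O5 drops to a single bond.

As drawn, from left to right, this step is a [1,5] sigmatropic shift of hydrogen from a methyl group, cis to the carbonyl group, to the oxygen of an enone or enal, giving a dienol.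

Two conventions are needed for reading the path from here on. Unless something else is named, an energy here is an electronic energy at B3LYP-D3(BJ)/def2-SVP in the gas phase and a barrier is counted from the minimum at the reactant end of the path. Throughout, the charges are IAO charges and the bond orders are of Wiberg's kind, in the IAO basis.

How far from O5 does H9 stand near the start of the stretch, and what bond order does H9-C9 have there? At 2% of the stretch of the path in which the bonds change, the electronic energy at B3LYP-D3(BJ)/def2-SVP in the gas phase is 8.2 kcal/mol above the minimum at the reactant end of the path, with H9-O5 at 1.90 Å (bond order 0.04), H9-C9 at 1.10 Å (0.89).

Where does the transition state lie? 47% of the stretch of the path in which the bonds change lies before the transition state.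

What do H9-O5 and H9-C9 look like there? At 47% of the stretch of the path in which the bonds change, the electronic energy at B3LYP-D3(BJ)/def2-SVP in the gas phase is 27.5 kcal/mol above the minimum at the reactant end of the path, with H9-O5 at 1.24 Å (bond order 0.43), H9-C9 at 1.41 Å (0.43).

What is the barrier, and what does a second level of theory make of it? On this path the calculation finds a barrier of 27.5 kcal/mol in electronic energy above the minimum at the reactant end of the path at B3LYP-D3(BJ)/def2-SVP in the gas phase. Beside it stands a barrier of 29.1 kcal/mol in electronic energy above the minimum at the reactant end of the path at ωB97M-V/def2-TZVP//B3LYP-D3(BJ)/def2-SVP in the gas phase.

Is that saddle point early or late in its bond orders? At the transition state the two forming and breaking bonds stand, on average, at 55% of their change in bond order; under 40% counts as early and over 60% as late, so it is central; the per cent of the stretch measures something else, the place on the way. The path has a single stage.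

Now look again at H9, between O5 and C9, towards the far side of the stretch: what bond orders does it have there? At 98% of the stretch of the path in which the bonds change, the electronic energy at B3LYP-D3(BJ)/def2-SVP in the gas phase is 15.8 kcal/mol above the minimum at the reactant end of the path, with H9-O5 at 0.98 Å (bond order 0.77), H9-C9 at 1.91 Å (0.07). The point at 98% of that stretch is not the path's end: its energy stands 3.2 kcal/mol above the minimum at the product end of the path. The calculation gives a reaction energy that comes to 12.6 kcal/mol in electronic energy between the minima at the two ends of the path at B3LYP-D3(BJ)/def2-SVP in the gas phase.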